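In `CC(=O)[C:5]1=[CH:3][C@@H:7](C)[S:1](=O)(=O)[CH2:8]1>>CC(=O)[C:5](/[CH:3]=[CH:7]\C)=[CH2:8].O=[S:1]=O`, the bonds that have to break are C7-S1 and C8-S1. The step drawn here, read from left to right, is a cheletropic loss of sulfur dioxide from a 3-sulfolene to a diene. The reactant `CC(=O)[C:5]1=[CH:3][C@@H:7](C)[S:1](=O)(=O)[CH2:8]1` is a five-membered ring of S1, C8, C5, C3 and C7, with a double bond between C3 and C5 and two oxygens doubly bonded to S1. C5 carries an acetyl group, C3 one hydrogen, C8 two hydrogens, and C7 one hydrogen and a methyl group; C7 is the ring's stereocentre, drawn with a defined configuration. On the product side stand two separate molecules. One is sulfur dioxide `O=[S:1]=O`, in which S1 is bonded to its two oxygens alone. The other is the open-chain diene `[CH2:8]=[C:5](/[CH:3]=[CH:7]\C)C(C)=O`, whose backbone runs C8, C5, C3, C7 and on to the methyl carbon, with the acetyl group on C5. C5-C8 rises to a double bond, C3-C7 rises to a double bond, and C3-C5 drops to a single bond. C8 is now a methylene end of the diene. As drawn, the methyl group on C7 and the atom C5 stand cis across the new C3-C7 double bond. One set of geometries, optimised at B3LYP-D3(BJ)/def2-SVP, serves both levels; electronic energies in the gas phase are used throughout; reaction energies are differences between the separate, relaxed molecules of the two sides. This step's reaction energy is 20.5 kcal/mol at M06-2X/def2-TZVP and 21.2 kcal/mol at ωB97M-V/def2-TZVP; the shift is +0.7 kcal/mol. In this class, with 493 steps counted, the same change of level shifts the reaction energy by +0.8 kcal/mol in the median, by +0.4 kcal/mol to +1.5 kcal/mol in eight of ten; this step, one of those counted, lies inside that span. On a further step of the class, add 0.8 kcal/mol to its reaction energy at M06-2X/def2-TZVP to estimate the one at ωB97M-V/def2-TZVP, usually to within 0.7 kcal/mol (how far the span above reaches from its median); such a margin covers the move from one level to the other and says nothing of the error left at the second. Applied to this step, the rule turns 20.5 kcal/mol into 21.3 kcal/mol (plus 0.8 kcal/mol); the value computed at ωB97M-V/def2-TZVP is 21.2 kcal/mol; 0.1 kcal/mol apart, inside the margin.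

How often such an estimate holds was counted on some computed cases of the class; for further cases it may hold less often.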